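The two reactants are `CC(=O)[CH:1]=[N+:3]=[N-:2]` and `CC/[CH:5]=[CH:9]/C=O`. In the first, C1 carries an acetyl group and is joined to N3, which bears a formal positive charge; the terminal N2 bears the negative one. In the second, C5 carries an ethyl group and C9 a formyl group, on opposite sides of the double bond between them. The product `CC[C@H:5]1[C@H:1](C(C)=O)[N:3]=[N:2][C@@H:9]1C=O` is a ring of five atoms. To reach it, C1-C5 forms and N2-C9 forms, while C5-C9 and C1-N3 each drop to a single bond. The acetyl-bearing carbon thus ends up next to the ethyl-bearing carbon, and the terminal nitrogen next to the formyl-bearing one. At the saddle point the reacting atoms form a ring of five atoms.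

How high is the barrier of this step, and from where is it counted? A convention comes before any value: barriers are counted from the separated molecules; unless something else is named they are given in electronic energy, in the gas phase, at ωB97M-V/def2-TZVP//B3LYP-D3(BJ)/def2-SVP. Under this convention the cycloaddition has a 13.6 kcal/mol barrier in electronic energy above the separated molecules at ωB97M-V/def2-TZVP//B3LYP-D3(BJ)/def2-SVP in the gas phase.

Which other starting point do two partners offer, and what does the same saddle point cost from there? The computed answer is an 18.3 kcal/mol barrier in electronic energy above the complex of the two partners at ωB97M-V/def2-TZVP//B3LYP-D3(BJ)/def2-SVP in the gas phase. How far apart do the two starting points lie at the level of the geometry itself? There, counted from the complex of the two partners the barrier in electronic energy at B3LYP-D3(BJ)/def2-SVP in the gas phase is 7.6 kcal/mol higher than counted from the separated molecules. One caution: in a basis of this size each partner borrows the other's basis functions once the two are close, which lowers the complex and the transition state by a few kcal/mol against the separated molecules (basis-set superposition).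

What do other levels return for unchanged geometries? Side by side, on the geometries optimised at B3LYP-D3(BJ)/def2-SVP, the saddle point's and those of the minima on both sides, the barrier in electronic energy above the separated molecules in the gas phase comes to 9.0 kcal/mol at B3LYP-D3(BJ)/def2-SVP, 7.8 kcal/mol at B3LYP-D3(BJ)/6-31G(d), 10.7 kcal/mol at M06-2X/6-31G(d), 11.2 kcal/mol at ωB97X-D/def2-SVP and 13.6 kcal/mol at ωB97M-V/def2-TZVP. Each can be set against the geometry's own level. For a change of basis alone, going from B3LYP-D3(BJ)/def2-SVP to B3LYP-D3(BJ)/6-31G(d)//B3LYP-D3(BJ)/def2-SVP, in electronic energy in the gas phase, lowers the barrier, counted from the separated molecules, by 1.1 kcal/mol. For another functional, going from B3LYP-D3(BJ)/def2-SVP to M06-2X/6-31G(d)//B3LYP-D3(BJ)/def2-SVP, in electronic energy in the gas phase, raises the barrier, counted from the separated molecules, by 1.7 kcal/mol. For the remaining double-zeta level, going from B3LYP-D3(BJ)/def2-SVP to ωB97X-D/def2-SVP//B3LYP-D3(BJ)/def2-SVP, in electronic energy in the gas phase, raises the barrier, counted from the separated molecules, by 2.2 kcal/mol.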